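I start with what the forecaster could see. It had the structures, the bonds that change, the level and the medium. It had no number of the calculation. I begin from the same place.

The step as drawn is `CC(C)/[CH:7]=[S+:1]/[O-:6].O=C[CH:8]=[CH2:4]>>CC(C)[C@H:7]1[S:1][O:6][CH2:4][C@H:8]1C=O`. As drawn, from left to right, this step is a 1,3-dipolar cycloaddition of a sulfine (a thiocarbonyl oxide) to an alkene. Partner A is `CC(C)/[CH:7]=[S+:1]/[O-:6]`, which bears S1, O6 and C7, and partner B is `[CH2:4]=[CH:8]C=O`, which bears C4 and C8.

I read the labels off. C7 carries the isopropyl group and is double-bonded to S1. S1 carries O6, with the positive charge drawn on S1 and the negative charge on O6. C8 carries the aldehyde group. C4 is the methylene end of the double bond. Two bonds form, C7-C8 and O6-C4. They close a ring of five atoms: C7, S1, O6, C4 and C8.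

Now the forecaster's thinking. The forecaster reasoned that C7-C8 would join the two substituted ends and would be the longer forming bond. It reasoned that O6 would be the electron-rich end of the dipole. It reasoned that C4 would be the electrophilic position because the aldehyde group would pull density out of that end of the double bond. It thought that pairing would be electronically matched and open, so the oxygen-carbon bond should be noticeably more advanced. It expected the oxygen-carbon distance to stand clearly below the carbon-carbon distance at the saddle point.

The forecaster reasoned that partner A would be a reasonably good dipole and that partner B would be an activated partner. It expected that pairing to keep the electronic cost down. It expected the meeting of two molecules to cost entropy on top. It reasoned from these items toward one figure for the free energy barrier. It judged that stretched bond distances would put the transition state in the central region of the path.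

I turn to the calculation. The level is ωB97M-V/def2-TZVP//B3LYP-D3(BJ)/def2-SVP in the gas phase and the energies are given in free energy (harmonic, 1 atm), unless something else is named; a barrier is counted from the separated molecules.

The step as a whole carries a reaction energy of -13.2 kcal/mol in free energy (harmonic, 1 atm) between the separate, relaxed molecules of the two sides at ωB97M-V/def2-TZVP//B3LYP-D3(BJ)/def2-SVP in the gas phase. Next, the climb itself. The calculation gives a barrier in free energy (harmonic, 1 atm) above the separated molecules at ωB97M-V/def2-TZVP//B3LYP-D3(BJ)/def2-SVP in the gas phase that comes to 30.6 kcal/mol. The blind forecast of 23.0 kcal/mol for the barrier in free energy (harmonic, 1 atm) above the separated molecules at ωB97M-V/def2-TZVP//B3LYP-D3(BJ)/def2-SVP in the gas phase came out 7.6 kcal/mol too low.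

Now the forming bonds, one at a time. The optimised saddle point has C7-C8 measuring 2.39 Å at the transition state. The forecast of 2.30 Å for C7-C8 came out 0.09 Å too short, which counts as a hit. Then the other bond. The same structure has O6-C4 measuring 1.91 Å. The forecast of 2.05 Å for O6-C4 came out 0.14 Å too long, which counts as a hit. For scale, the path ends with C7-C8 measuring 1.57 Å at the product end of the path and O6-C4 measuring 1.42 Å.

What is the saddle point's motion? It has a single imaginary frequency of 419i cm-1. The path runs in one stage. C7-C8 makes up 38% of the stretching of the two forming bonds in the imaginary mode, and O6-C4 makes up 62% of the stretching of the two forming bonds in the imaginary mode.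

Next I need the electronic side. Bond orders are Wiberg bond orders in the IAO basis and charges are IAO charges, at B3LYP-D3(BJ)/def2-SVP. The bond order of O6-C4 at the transition state, 0.48, is larger than that of C7-C8, 0.29. The remaining three bonds show C7-S1 with a bond order of 1.35 at the transition state, C8-C4 with a bond order of 1.39 and S1-O6 with a bond order of 1.08.

The frontier orbitals come next. The gap from the HOMO of partner B to the LUMO of partner A at B3LYP-D3(BJ)/def2-SVP, 5.2 eV, is larger than the gap from the HOMO of partner A to the LUMO of partner B at B3LYP-D3(BJ)/def2-SVP, 4.7 eV. Partner A has given up 0.06 e of charge at the transition state.

How far has each forming bond come? C7-C8 has made 29% of its change in bond order at the transition state, and O6-C4 has made 48% of its change in bond order. The two forming bonds have made 39% of their change in bond order on average.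

Last, the place of the saddle point on the path. The blind forecast that the transition state would be central does not hold: the transition state is early.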